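The nitrile oxide `[CH:1]#[N+:3][O-:6]` carries a single hydrogen on C1; C1 is bonded to N3, and N3 is bonded to O6. Its two reacting ends are therefore a carbon and an oxygen. The alkene `COC(=O)[C:7](OC(C)=O)=[CH2:9]` also has two distinct ends: C7 bears an ester group and an acetoxy group, while C9 is a bare methylene end.

Each end of the nitrile oxide can reach either alkene carbon, and this opens a fork with two paths. On the substituted carbon at carbon path, C1-C7 and O6-C9 are the new bonds, and the product is `COC(=O)[C@:7]1(OC(C)=O)[CH:1]=[N:3][O:6][CH2:9]1`. On the substituted carbon at oxygen path, C1-C9 and O6-C7 are the new bonds, and the product is `COC(=O)[C@:7]1(OC(C)=O)[CH2:9][CH:1]=[N:3][O:6]1`. Two bonds form on each path, and on both C7-C9 drops to a single bond and C1-N3 drops from a triple to a double bond. In each transition state the reacting atoms make up a ring of five atoms. The ester and acetoxy groups stay on C7 in both products, and the paths part over the neighbour that C7 receives in the ring: C1 in one case, O6 in the other.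

The forecaster reasoned from the structures along two lines. The forecaster reasoned that C7 would meet its partner with two substituents already in place. The forecaster thought that O6 would be the smaller end to bring to such a carbon. It also expected that the frontier orbital amplitude of the alkene would gather on C9. The forecaster reasoned that C1 would be the better match for that methylene end. The forecaster expected that the path with the substituted carbon at oxygen would have the lower barrier, and it judged that a clear gap would separate the two paths.

Unless something else is named, an energy here is an electronic energy at ωB97M-V/def2-TZVP on geometries from B3LYP-D3(BJ)/def2-SVP in the gas phase, and a barrier is counted from the separated molecules. The blind forecast that the substituted carbon at oxygen path would have the lower barrier holds: the barrier in electronic energy above the separated molecules at ωB97M-V/def2-TZVP//B3LYP-D3(BJ)/def2-SVP in the gas phase on the substituted carbon at carbon path, 15.2 kcal/mol, is higher than that on the substituted carbon at oxygen path, 12.5 kcal/mol. As to the size of the separation, the blind forecast of 3.5 kcal/mol for the gap by which the substituted carbon at oxygen path would lie below the other, both barriers taken in electronic energy above the separated molecules at ωB97M-V/def2-TZVP//B3LYP-D3(BJ)/def2-SVP in the gas phase, came out 0.8 kcal/mol too large, which counts as a hit.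

What do the two saddle points look like? By bond order is meant the Wiberg bond order in the IAO basis, by charge the IAO charge, at B3LYP-D3(BJ)/def2-SVP. The saddle point that brings C1 toward C7 shows lengths of 2.25 Å for C1-C7 and 2.16 Å for O6-C9 at the transition state of the substituted carbon at carbon path. O6-C9 and C1-C7 are about equally far along at the transition state of the substituted carbon at carbon path. With the ends of the nitrile oxide exchanged, the optimised structure has lengths of 2.14 Å for C1-C9 and 2.49 Å for O6-C7 at the transition state of the substituted carbon at oxygen path. C1-C9 is further along than O6-C7 at the transition state of the substituted carbon at oxygen path. As for the position along the reaction path, the transition state is early in both paths.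

The two paths can now be set against each other. The substituted carbon at oxygen path is favoured over the substituted carbon at carbon path, of the paths computed. In numbers, the barrier in electronic energy above the separated molecules at ωB97M-V/def2-TZVP//B3LYP-D3(BJ)/def2-SVP in the gas phase of the substituted carbon at carbon path lies 2.7 kcal/mol above that of the substituted carbon at oxygen path.

The charges at the saddle points give a view of each reacting atom in turn. At the carbon end of the nitrile oxide, the charge on C1 at the transition state of the substituted carbon at oxygen path, -0.11 e, and that at the transition state of the substituted carbon at carbon path, -0.11 e, are about the same. At its oxygen end, the charge on O6 at the transition state of the substituted carbon at carbon path, -0.29 e, is more positive than that at the transition state of the substituted carbon at oxygen path, -0.32 e. On the alkene, the calculation places 0.15 e on C7 at the transition state of the substituted carbon at oxygen path, beside -0.30 e on C9. The matching atoms of the rival saddle point carry 0.10 e on C7 at the transition state of the substituted carbon at carbon path, beside -0.23 e on C9.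

The two ring products close the account of each path. For these products, the reaction energy in electronic energy between the separate, relaxed molecules of the two sides at ωB97M-V/def2-TZVP//B3LYP-D3(BJ)/def2-SVP in the gas phase on the substituted carbon at oxygen path, -52.7 kcal/mol, is lower than that on the substituted carbon at carbon path, -46.8 kcal/mol. Finally, for the same pair of saddle points, the barrier in electronic energy above the separated molecules at B3LYP-D3(BJ)/def2-SVP in the gas phase on the substituted carbon at oxygen path, 6.9 kcal/mol, is lower than that on the substituted carbon at carbon path, 10.9 kcal/mol.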